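`C=C/[CH:7]=[CH:5]\[CH:8]=[CH:9]/[CH2:4]OC(C)(C)C`

Start with what the drawing gives you: C4 carries the tert-butoxy group and the hydrogen H4, and C7, at the other end of the chain, carries a vinyl group. Between them lie C5, C8 and C9. The step as drawn is `C=C/[CH:7]=[CH:5]\[CH:8]=[CH:9]/[CH2:4]OC(C)(C)C>>C=C[CH2:7]/[CH:5]=[CH:8]\[CH:9]=[CH:4]\OC(C)(C)C`. Which bonds change? The H4-C4 bond breaks and a new H4-C7 bond forms. C4-C9 and C8-C5 each rise to a double bond, while C9-C8 and C5-C7 each drop to a single bond.

The step drawn here, read from left to right, is a [1,5]-sigmatropic hydrogen shift.

How high is the climb? The forecaster reasoned that the cost would lie in a C4-H4 bond partly broken at the transition state. It expected the oxygen on C4 to stabilise the end losing the hydrogen. It also expected the vinyl group on C7 to help delocalise the transition state. The forecaster assumed that the lowest minimum would be more extended than the coiled shape the step needs, and that this would add a conformational cost. And the overall energy change? The forecaster reasoned that losing one conjugated double bond would cost energy, and that the new double bond conjugated with the oxygen would roughly compensate. It expected a step running slightly downhill.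

One convention comes first: energies are given in electronic energy at ωB97M-V/def2-TZVP//B3LYP-D3(BJ)/def2-SVP in the gas phase, unless something else is named, and a barrier is counted from the reactant at its lowest located minimum. For this step the calculation arrives at a 36.0 kcal/mol barrier in electronic energy above the reactant at its lowest located minimum at ωB97M-V/def2-TZVP//B3LYP-D3(BJ)/def2-SVP in the gas phase. The blind forecast of 32.0 kcal/mol for the barrier in electronic energy above the reactant at its lowest located minimum at ωB97M-V/def2-TZVP//B3LYP-D3(BJ)/def2-SVP in the gas phase was 4.0 kcal/mol too low.

Now walk through the other kinds of energy. Zero-point energy is the vibrational energy that a molecule keeps even at its lowest level. Include it and you reach a 32.5 kcal/mol barrier in electronic energy with zero-point energy above the reactant at its lowest located minimum at ωB97M-V/def2-TZVP//B3LYP-D3(BJ)/def2-SVP in the gas phase. The next rung brings a 31.9 kcal/mol barrier in enthalpy above the reactant at its lowest located minimum at ωB97M-V/def2-TZVP//B3LYP-D3(BJ)/def2-SVP in the gas phase. One rung on, you have a 34.2 kcal/mol barrier in free energy (harmonic, 1 atm) above the reactant at its lowest located minimum at ωB97M-V/def2-TZVP//B3LYP-D3(BJ)/def2-SVP in the gas phase. And the low modes? Their treatment gives you a 33.6 kcal/mol barrier in free energy (low modes after Grimme, 1 atm) above the reactant at its lowest located minimum at ωB97M-V/def2-TZVP//B3LYP-D3(BJ)/def2-SVP in the gas phase. What about the standard state? Change it and you read a 34.2 kcal/mol barrier in free energy (harmonic, 1 M) above the reactant at its lowest located minimum at ωB97M-V/def2-TZVP//B3LYP-D3(BJ)/def2-SVP in the gas phase and a 33.6 kcal/mol barrier in free energy (low modes after Grimme, 1 M) above the reactant at its lowest located minimum at ωB97M-V/def2-TZVP//B3LYP-D3(BJ)/def2-SVP in the gas phase.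

From where is all this counted? So far the start has been the reactant's lowest minimum, but the path itself begins at a minimum of its own. From that point the calculation has a 31.6 kcal/mol barrier in electronic energy above the minimum at the reactant end of the path at ωB97M-V/def2-TZVP//B3LYP-D3(BJ)/def2-SVP in the gas phase.

Where does the step lead? You find a reaction energy in electronic energy between the minima at the two ends of the path at ωB97M-V/def2-TZVP//B3LYP-D3(BJ)/def2-SVP in the gas phase that comes to -6.6 kcal/mol. Beside it stands a reaction energy in electronic energy between the minima at the two ends of the path at B3LYP-D3(BJ)/def2-SVP in the gas phase that comes to -5.9 kcal/mol. The third figure is a reaction energy in electronic energy between the separate, relaxed molecules of the two sides at ωB97M-V/def2-TZVP//B3LYP-D3(BJ)/def2-SVP in the gas phase that comes to -2.4 kcal/mol. The blind forecast of -3.0 kcal/mol for the reaction energy in electronic energy between the separate, relaxed molecules of the two sides at ωB97M-V/def2-TZVP//B3LYP-D3(BJ)/def2-SVP in the gas phase was 0.6 kcal/mol too low, which counts as a hit.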